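The question is how high the barrier is for `COC(OC)[N:7]([CH:8]=[O:1])[Si:9](C)(C)C>>COC(OC)/[N:7]=[CH:8]/[O:1][Si:9](C)(C)C` and what the transition state of this step looks like.

At first sight the forecaster pictured Si9 swinging away from N7 toward the carbonyl oxygen O1. The step drawn here, read from left to right, is a 1,3-shift of a silyl group from nitrogen to oxygen. In `COC(OC)[N:7]([CH:8]=[O:1])[Si:9](C)(C)C` N7 carries the trimethylsilyl group, the dimethoxymethyl group and the carbon C8, and C8 is double-bonded to O1. In `COC(/[N:7]=[CH:8]/[O:1][Si:9](C)(C)C)OC` Si9 sits on O1, and N7 and C8 are joined by a double bond. Si9-O1 forms and Si9-N7 breaks, while N7-C8 rises to a double bond and C8-O1 drops to a single bond.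

The forecaster expected silicon to become five-coordinate between nitrogen and oxygen, with the three methyl groups splayed toward a trigonal arrangement. It reasoned that a unimolecular cyclic shift should pay its barrier mainly in enthalpy. The forecaster argued that the cost should come from closing the cyclic arrangement and from twisting N7 out of conjugation. The forecaster thought that the dimethoxymethyl group should weaken the attachment of silicon to nitrogen through its two oxygen atoms, and that this should lower the barrier somewhat. The forecaster reasoned that the stronger silicon-oxygen bond should keep the transition state from being late. It also thought that silicon would have to leave nitrogen appreciably before oxygen could bind it. Both partial bonds should therefore be stretched to roughly comparable lengths, and the forecaster judged the transition state central. The forecaster concluded that these costs and the activated nitrogen would fix one figure for the barrier.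

The answer now goes to the calculation, item by item, and the height of the climb is the opening item. Unless something else is named, an energy here is a free energy (low modes after Grimme, 1 M) at ωB97M-V/def2-TZVP on geometries from B3LYP-D3(BJ)/def2-SVP in the gas phase, and a barrier is counted from the reactant at its lowest located minimum. For this shift the calculation gives a 19.4 kcal/mol barrier in free energy (low modes after Grimme, 1 M) above the reactant at its lowest located minimum at ωB97M-V/def2-TZVP//B3LYP-D3(BJ)/def2-SVP in the gas phase. The blind forecast of 24.0 kcal/mol for the barrier in free energy (low modes after Grimme, 1 M) above the reactant at its lowest located minimum at ωB97M-V/def2-TZVP//B3LYP-D3(BJ)/def2-SVP in the gas phase came out 4.6 kcal/mol too high. The balance of the whole step is a reaction energy in free energy (low modes after Grimme, 1 M) between the separate, relaxed molecules of the two sides at ωB97M-V/def2-TZVP//B3LYP-D3(BJ)/def2-SVP in the gas phase that comes to 1.5 kcal/mol.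

Where do the two bonds at silicon stand at the saddle point? The bond to nitrogen starts from an Si9-N7 distance of 1.82 Å at the reactant end of the path. The optimised saddle point has an Si9-N7 distance of 2.09 Å at the transition state. The forecast of 2.05 Å for Si9-N7 came out 0.04 Å too short, which counts as a hit. On the oxygen side the path ends at an Si9-O1 distance of 1.73 Å at the product end of the path. The saddle point itself holds an Si9-O1 distance of 2.00 Å at the transition state. The forecast of 2.05 Å for Si9-O1 came out 0.05 Å too long, which counts as a hit.

What do the charges do along the way? By bond order is meant the Wiberg bond order in the IAO basis, by charge the IAO charge, at B3LYP-D3(BJ)/def2-SVP. The path opens with Si9 with a charge of 1.19 e at the reactant end of the path and comes to Si9 with a charge of 1.21 e at the transition state. For the atom that silicon leaves, the calculation has N7 with a charge of -0.45 e at the reactant end of the path, then N7 with a charge of -0.39 e at the transition state. For the atom that receives silicon, the path holds O1 with a charge of -0.48 e at the reactant end of the path, then O1 with a charge of -0.51 e at the transition state.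

How far has each bond come at the saddle point? The two bonds at silicon stand at an Si9-O1 bond order of 0.41 and an Si9-N7 bond order of 0.42. Between nitrogen and oxygen the carbon carries an N7-C8 bond order of 1.53 and a C8-O1 bond order of 1.37. Si9-O1 has made 57% of its change in bond order. Si9-N7 has made 45% of its change in bond order. On average the two forming and breaking bonds stand at 51% of their change in bond order, with a synchronicity of 0.88 at the transition state. Along the path the bonds change in one stage. As to the look of the saddle point, the blind forecast that the transition state would be central holds: this is a central transition state.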